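Let us put on the board what the forecaster could see, and what it could not. It had the two reactants, `[H]/N=C1\C[O:3]\[C:2]1=N\[H]` and `[CH2:5]=[CH2:9]`, the product `[H]/N=C1\C[O:3][CH2:9][CH2:5]\[C:2]1=N\[H]`, and the list of bonds that change. It had no length, no bond order and no energy from any calculation.

We read the structures ourselves before we retell anything. In the reactant, O3 and C2 are neighbours in a ring of four atoms, and C2 carries an imine group outside the ring. The ring carbon next to C2 carries a second imine group. The other reactant is ethylene, C5 and C9. In the product the ring has six atoms. C5-C2 forms, C9-O3 forms, and C2-O3 breaks. C9-C5 drops to a single bond. The four reacting atoms, C2, O3, C9 and C5, make up a ring of four at the saddle point.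

Now the forecast. The forecaster reasoned that opening the small ring should make this insertion easier than one into an ordinary carbon-oxygen bond. It thought that the two imine groups could spread out whatever charge or spin builds up on C2 as C2-O3 stretches. Against that, the forecaster argued that a carbon-oxygen bond would have to be given up to a great extent before the new bonds could pay anything back. It judged ethylene to be a poor partner that would bring no polar push of its own. From these two sides it expected a barrier somewhat under that of an insertion into an ordinary ether bond. On geometry, the forecaster pictured C2-O3 stretched beyond its normal length but not severed, and it expected the C5-C2 distance to be long still. With heavy reorganisation and only partial new bonding, the forecaster concluded that the transition state would be central.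

The saddle point and the energies are the RGD1 data set's: electronic energies at B3LYP-D3/TZVP in the gas phase, each side as the set optimised it, each molecule on its own. The set assigned the saddle point to this reaction with a trained classifier and reports no path followed from it at a DFT level. Bond orders (Wiberg, IAO basis) and IAO charges are ours, at B3LYP-D3(BJ)/def2-SVP on the set's geometries.

We look at the geometry of the four-atom ring. The calculation gives lengths of 1.92 Å for C5-C2 and 2.07 Å for C9-O3 and 1.77 Å for C2-O3 at the transition state. For the bond orders it gives C5-C2 with a bond order of 0.48, C9-O3 with a bond order of 0.32 and C2-O3 with a bond order of 0.53. The ethylene bond shows up as C9-C5 with a bond order of 1.39. On how far the two new bonds have come: C5-C2 has made 49% of its change in bond order, and C9-O3 has made 33% of its change in bond order. For the bond that opens, C2-O3 has made 49% of its change in bond order. Over all three, on average the three forming and breaking bonds stand at 44% of their change in bond order. The charges at the two ring atoms come out as C2 with a charge of 0.30 e and O3 with a charge of -0.46 e.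

Next we ask how high the saddle point stands. The calculation gives a 56.8 kcal/mol barrier above the separate reactants. For the step as a whole it gives a reaction energy of -34.6 kcal/mol. The way back faces a 91.4 kcal/mol reverse barrier above the product.

Now we go down the board item by item. On the new carbon-carbon bond: the blind forecast of 2.25 Å for C5-C2 at the transition state is 0.33 Å longer than the calculated value. On the bond that opens: the forecast of 2.05 Å for C2-O3 is 0.28 Å longer than the calculated value. On the look of the transition state: the blind forecast that the transition state would be central holds: this is a central transition state. On the height: the blind forecast of 38.0 kcal/mol for the barrier lies 18.8 kcal/mol under the calculated value.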